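The step `Clc1ccc([N:5]=[N+:7]=[N-:2])cc1.CO/[CH:1]=[CH:6]/[N+](=O)[O-]>>CO[C@H:1]1[N:2]=[N:7][N:5](c2ccc(Cl)cc2)[C@@H:6]1[N+](=O)[O-]` has two bonds to make, N5-C6 and N2-C1. In the same step C6-C1 drops to a single bond, and N5-N7 drops to a single bond. As drawn, from left to right, this step is a 1,3-dipolar cycloaddition of an azide to an alkene. The methoxy group stands on C1, the nitro group on C6 and the chlorophenyl ring on N5, and the five atoms C1, C6, N5, N7 and N2 end up in one ring.

How high is the barrier to this step, which kind of energy is being quoted, and from which starting point is it counted? One convention comes before any number: unless something else is named, an energy here is an electronic energy at ωB97M-V/def2-TZVP on geometries from B3LYP-D3(BJ)/def2-SVP in the gas phase and a barrier is counted from the separated molecules. The calculation finds a 23.2 kcal/mol barrier above the separated molecules, in electronic energy at ωB97M-V/def2-TZVP//B3LYP-D3(BJ)/def2-SVP in the gas phase.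

Now the kinds of energy, one at a time. Zero-point energy is the vibrational energy that a molecule retains even in its lowest vibrational state. With this term the same saddle point carries a 23.5 kcal/mol barrier above the separated molecules, in electronic energy with zero-point energy at ωB97M-V/def2-TZVP//B3LYP-D3(BJ)/def2-SVP in the gas phase. At B3LYP-D3(BJ)/def2-SVP in the gas phase, electronic energy with zero-point energy in place of electronic energy moves the barrier, counted from the separated molecules, by 0.3 kcal/mol: the two values count as about the same. Enthalpy is the next kind, and the computed value is a 23.2 kcal/mol barrier above the separated molecules, in enthalpy at ωB97M-V/def2-TZVP//B3LYP-D3(BJ)/def2-SVP in the gas phase. At B3LYP-D3(BJ)/def2-SVP in the gas phase, enthalpy in place of electronic energy moves the barrier, counted from the separated molecules, by 0.0 kcal/mol: the two values count as about the same. The free energy of this saddle point gives a 36.3 kcal/mol barrier above the separated molecules, in free energy (harmonic, 1 atm) at ωB97M-V/def2-TZVP//B3LYP-D3(BJ)/def2-SVP in the gas phase. At B3LYP-D3(BJ)/def2-SVP in the gas phase, free energy (harmonic, 1 atm) in place of electronic energy raises the barrier, counted from the separated molecules, by 13.1 kcal/mol. The treatment of the low modes is a separate choice, and the scheme after Grimme comes to a 37.5 kcal/mol barrier above the separated molecules, in free energy (low modes after Grimme, 1 atm) at ωB97M-V/def2-TZVP//B3LYP-D3(BJ)/def2-SVP in the gas phase. The standard state is a separate choice again, and the harmonic treatment then comes to a 34.4 kcal/mol barrier above the separated molecules, in free energy (harmonic, 1 M) at ωB97M-V/def2-TZVP//B3LYP-D3(BJ)/def2-SVP in the gas phase. The scheme after Grimme, with that standard state, brings a 35.6 kcal/mol barrier above the separated molecules, in free energy (low modes after Grimme, 1 M) at ωB97M-V/def2-TZVP//B3LYP-D3(BJ)/def2-SVP in the gas phase.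

So far every number has started from the separated molecules. The two partners also form a complex, and this gives the count a second zero. The calculation places the saddle point at a 28.4 kcal/mol barrier above the complex of the two partners, in electronic energy at ωB97M-V/def2-TZVP//B3LYP-D3(BJ)/def2-SVP in the gas phase. The second zero also gives a 31.0 kcal/mol barrier above the complex of the two partners, in free energy (harmonic, 1 atm) at ωB97M-V/def2-TZVP//B3LYP-D3(BJ)/def2-SVP in the gas phase. How far apart do the two zeros lie? Counted from the complex of the two partners the barrier in electronic energy at B3LYP-D3(BJ)/def2-SVP in the gas phase is 7.6 kcal/mol higher than counted from the separated molecules. Keep basis-set superposition in mind: with a double-zeta basis, partners that sit close use each other's basis functions, so the complex and the saddle point both come out a few kcal/mol too low relative to the separated molecules.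

What remains is where the step leads, from the minimum at the reactant end of the path to the one at the product end, the ring `CO[C@H]1N=NN(c2ccc(Cl)cc2)[C@@H]1[N+](=O)[O-]`. The step has a reaction energy of -21.4 kcal/mol between the minima at the two ends of the path, in electronic energy at ωB97M-V/def2-TZVP//B3LYP-D3(BJ)/def2-SVP in the gas phase. The path also has a reaction energy of -14.5 kcal/mol between the minima at the two ends of the path, in electronic energy at B3LYP-D3(BJ)/def2-SVP in the gas phase.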